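How high is the barrier when one silicon atom must take up a silicon neighbour and a hydrogen that start out bonded to each other?

The step as drawn is `Br[Si:4]Br.CC[SiH3:5]>>CC[SiH2:5][SiH:4](Br)Br`. The step drawn here, read from left to right, is an insertion of a silylene into the Si-H bond of a hydrosilane. The silylene in this step bears two bromine atoms on its silicon. Partner A is `Br[Si:4]Br`, which bears Si4, and partner B is `CC[SiH3:5]`, which bears H5 and Si5.

Reading the structures, three bonds change: Si4-Si5 and Si4-H5 form, and Si5-H5 breaks. These three bonds share only three atoms, Si4, Si5 and H5. Si4 has two neighbours on the left of the arrow and four on the right. Si5 keeps its ethyl group and its two other hydrogens. Three questions stand open. How stretched is Si5-H5 while the new bonds take shape? Which partner gives electrons to the other? And which of the two pays for being bent into its shape at the saddle point?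

The optimised saddle point has Si4-Si5 at 2.40 Å and Si4-H5 at 1.67 Å and Si5-H5 at 1.80 Å at the transition state. For comparison, the bond that breaks starts with Si5-H5 measuring 1.53 Å at the reactant end of the path, and the two new bonds end with Si4-Si5 measuring 2.34 Å at the product end of the path and Si4-H5 measuring 1.49 Å.

How far has each bond come? By bond order is meant the Wiberg bond order in the IAO basis, by charge the IAO charge, at B3LYP-D3(BJ)/def2-SVP. Si4-Si5 stands at 64% of its change in bond order at the transition state, Si4-H5 stands at 63% of its change in bond order and Si5-H5 stands at 60% of its change in bond order. H5 is the atom shared by two of these bonds, and Si4-H5 and Si5-H5 are about equally far along at the transition state. Where does the saddle point lie between the two ends of the path? On average the three forming and breaking bonds stand at 62% of their change in bond order at the transition state, and this is a late transition state. Along the path the bonds change in one stage, with a synchronicity of 0.98 at the transition state.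

Now the electrons. The frontier orbitals offer two pairings, and the gap from the HOMO of partner B to the LUMO of partner A at B3LYP-D3(BJ)/def2-SVP, 5.1 eV, is smaller than the gap from the HOMO of partner A to the LUMO of partner B at B3LYP-D3(BJ)/def2-SVP, 8.2 eV. In the charges, partner B has given up 0.17 e of charge at the transition state, and partner A has taken up 0.17 e of charge at the transition state.

Energies come next. What follows is electronic energy at ωB97M-V/def2-TZVP on geometries from B3LYP-D3(BJ)/def2-SVP in the gas phase, with each barrier counted from the complex of the two partners, wherever nothing else is named. For the height of the step, the calculation gives a 17.5 kcal/mol barrier in electronic energy above the complex of the two partners at ωB97M-V/def2-TZVP//B3LYP-D3(BJ)/def2-SVP in the gas phase. How is the cost of bending divided between the two partners? The electronic distortion energy of partner B at B3LYP-D3(BJ)/def2-SVP in the gas phase, 28.3 kcal/mol, is larger than that of partner A, 0.9 kcal/mol. The balance of cost and attraction uses a different starting point. The 0.9 kcal/mol of electronic energy to distort partner A, the 28.3 kcal/mol of electronic energy to distort partner B and the electronic interaction energy of -14.8 kcal/mol between them add up to the barrier of 14.4 kcal/mol in electronic energy above the separated molecules at B3LYP-D3(BJ)/def2-SVP in the gas phase. Where does the step end? The path closes with a -28.4 kcal/mol reaction energy in electronic energy between the minima at the two ends of the path at ωB97M-V/def2-TZVP//B3LYP-D3(BJ)/def2-SVP in the gas phase.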